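`[H]/N=[CH:1]\[C:2](=C)[CH:4]=[O:9]`

Let us start with the bonds. C1-O9 forms and C2-C1 breaks, so the imine carbon C1 leaves the carbon C2 and ends up on the aldehyde oxygen O9. We write the reactant as `[H]/N=[CH:1]\[C:2](=C)[CH:4]=[O:9]` and the product as `[H]/N=[CH:1]\[O:9][CH:4]=[C:2]=C`. In the drawings C4-O9 drops to a single bond, and C2-C4 rises to a double bond, so that C2 now carries two double bonds in a row. The atoms that take part are C1, C2, C4 and O9, and at the saddle point they make a ring of four atoms.

We found the saddle point, and the minima on either side of it, by optimisation at B3LYP-D3(BJ)/def2-SVP. Any other level we bring in is a single point on those same geometries. Before we write an energy on the board we fix the convention: the level is B3LYP-D3(BJ)/def2-SVP in the gas phase and the energies are given in electronic energy, unless something else is named; a barrier is counted from the minimum at the reactant end of the path.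

What is open, then? How high is the barrier for this migration? How does the number change when the dispersion term is taken out? And what does a change of level do to it?

We take the shifts to begin with. For the dispersion term, the calculation says that at B3LYP-D3(BJ)/def2-SVP, in electronic energy, the D3(BJ) dispersion term moves the barrier, counted from the minimum at the reactant end of the path, by 0.4 kcal/mol, which counts as about the same. Next comes the other level, where we find that in electronic energy in the gas phase, the change from B3LYP-D3(BJ)/def2-SVP to M06-2X/def2-TZVP//B3LYP-D3(BJ)/def2-SVP raises the barrier, counted from the minimum at the reactant end of the path, by 3.2 kcal/mol.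

Now the barriers themselves, in that order of levels. At the geometry's own level the step has a 72.0 kcal/mol barrier in electronic energy above the minimum at the reactant end of the path at B3LYP-D3(BJ)/def2-SVP in the gas phase. With the dispersion term left out we get a 71.6 kcal/mol barrier in electronic energy above the minimum at the reactant end of the path at B3LYP/def2-SVP//B3LYP-D3(BJ)/def2-SVP in the gas phase. The remaining single points yield a 75.2 kcal/mol barrier in electronic energy above the minimum at the reactant end of the path at M06-2X/def2-TZVP//B3LYP-D3(BJ)/def2-SVP in the gas phase.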